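Notes on this step, starting from the drawing: `CN(C)C(=O)[C@@H:6](C)[CH2:9][N+:4](C)(C)[O-:3]>>CN(C)C(=O)[C:6](C)=[CH2:9].C[N:4](C)[OH:3]`. C6 carries four different substituents: the hydrogen H6, a methyl group, the carbonyl carbon of a dimethylamide group, and the methylene carbon C9. C9 is bonded to N4. N4 has four substituents: two methyl groups, C9 and O3. The drawing puts a formal plus charge on N4 and a formal minus charge on O3, so the reactant is neutral overall, with its two formal charges on neighbouring atoms.

Now walk along the chain from the oxygen: O3, N4, C9, C6, H6. The hydrogen that O3 receives is the one on the carbon bearing the amide. The left side of the arrow holds one molecule, so the oxygen and the hydrogen belong to the same reactant.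

The right side holds two molecules. One is `[CH2:9]=[C:6](C)C(=O)N(C)C`, in which C6 and C9 are joined by a double bond, C9 is a terminal methylene, and C6 keeps its methyl group and the amide. The other is `C[N:4](C)[OH:3]`, a dimethylhydroxylamine in which N4 keeps its two methyl groups and O3 carries the former H6. Neither product has a formal charge, and C6 is no longer a stereocentre.

Counting the changes gives two bonds that break and one that forms, and a carbon-carbon single bond becomes a double bond. The open question is how high the saddle point between these two ends lies.

Each number in a solvent rests on single points at the gas-phase geometries, in electronic energy at B3LYP-D3(BJ)/def2-SVP, and is set against the gas phase; the barrier is counted from the minimum at the reactant end of the path; up to 0.5 kcal/mol counts as about the same. For this saddle point the calculation finds a barrier of 17.7 kcal/mol in the gas phase. Acetonitrile raises the barrier by 4.1 kcal/mol in the conductor-like model and raises it by 2.6 kcal/mol in SMD. The dimethylamide group stands on C6 on both sides of the arrow. Toluene raises the barrier by 2.3 kcal/mol in the conductor-like model and raises it by 1.2 kcal/mol in SMD. The two methyl groups stand on N4 on both sides of the arrow. Acetonitrile leaves the barrier 1.8 kcal/mol above where toluene leaves it, both in the conductor-like model. The charges are IAO charges. The named atoms are the hydrogen H6 on the amide-bearing carbon C6, the methylene carbon C9, the nitrogen N4 and the oxygen O3, and at them the H6-C6 bond breaks, the C9-N4 bond breaks, the H6-O3 bond forms and C6-C9 rises to a double bond. At the transition state the named atoms bear about as much charge, signs aside, as at the reactant end of the path. Of every 100 steps computed alike whose named atoms bear about as much charge, signs aside, at the transition state, acetonitrile in the conductor-like model lowers the barrier in 48, leaves it about the same in 35 and raises it in 17: this step is one of the 17 with the higher barrier; in SMD acetonitrile raises this step's barrier.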